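At the reactant end of the path stand two separate molecules, an azide and an alkene, and the change under discussion is drawn as `Fc1c(F)c(F)c([N:1]=[N+:8]=[N-:9])c(F)c1F.CC(=O)O[CH:2]=[CH2:6]>>CC(=O)O[C@@H:2]1[N:9]=[N:8][N:1](c2c(F)c(F)c(F)c(F)c2F)[CH2:6]1`. The step drawn here, read from left to right, is a 1,3-dipolar cycloaddition of an azide to an alkene.

The azide is a chain of three nitrogen atoms. N1 carries a benzene ring with five fluorine atoms, N8 in the middle of the chain bears the formal positive charge, and N9 at its terminus bears the formal negative charge. The alkene has two carbon atoms joined by a double bond: C2 bears the oxygen of the acetate group, and C6 is a methylene end. The drawing pairs these termini in a definite way, N1 with C6 and N9 with C2, and so N1-C6 and N9-C2 are the two bonds that form. They close a ring of five atoms, made up of N1, N8, N9, C2 and C6. The acetate group stays on C2, and the fluorinated ring stays on N1. C6-C2 drops to a single bond, and N1-N8 drops to a single bond as well. The formal charges on N8 and N9 are absent from the drawn product.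

The drawing gives the two ends and leaves open the course of the path between them, and for that course the discussion turns to the calculation. Here the level is B3LYP-D3(BJ)/def2-SVP in the gas phase, energies are told in electronic energy and a barrier is measured from the complex of the two partners, save where something else is named. Bond orders are Wiberg bond orders in the IAO basis.

Following the path from the reactant end, the summit is the place to locate. Where does the transition state lie? The transition state is reached at 44% of the stretch of the path in which the bonds change. At that place the atoms to watch are N1 paired with C6 and N9 paired with C2: the point at 44% of the stretch of the path in which the bonds change has an electronic energy at B3LYP-D3(BJ)/def2-SVP in the gas phase of 19.1 kcal/mol above the complex of the two partners, with 2.11 Å for N1-C6 (bond order 0.34), 2.13 Å for N9-C2 (0.36). The climb to this saddle point amounts to a 19.1 kcal/mol barrier at B3LYP-D3(BJ)/def2-SVP in the gas phase, in electronic energy, above the complex of the two partners. Right beside it the calculation places a 22.5 kcal/mol barrier at ωB97M-V/def2-TZVP//B3LYP-D3(BJ)/def2-SVP in the gas phase, in electronic energy, above the complex of the two partners.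

How far along their way, by the bond orders, are the forming bonds at that saddle point? Early or late is judged here by the bond orders: on average the two forming bonds have come 36% of their way at the transition state (early under 40%, late over 60%), which makes it early; the place on the way, in per cent of the stretch, is a second measure.

The two pairs of atoms also raise the matter of timing. Do N1-C6 and N9-C2 change together or one after the other? Along the path N9-C2 and N1-C6 change together. In figures, N1-C6 reaches half of its change at 55% of the stretch of the path in which the bonds change, and N9-C2 reaches half of its change at 54% of that stretch. The path runs in one stage.

Then, near the close of the stretch, N1, C6, N9 and C2 are again the atoms to read: the point at 98% of the stretch of the path in which the bonds change has an electronic energy at B3LYP-D3(BJ)/def2-SVP in the gas phase of 12.9 kcal/mol below the complex of the two partners, with 1.58 Å for N1-C6 (bond order 0.90), 1.58 Å for N9-C2 (0.92). From the point at 98% of that stretch the energy has 7.5 kcal/mol yet to fall to the minimum at the product end of the path. The step as a whole comes out with a reaction energy of -20.4 kcal/mol at B3LYP-D3(BJ)/def2-SVP in the gas phase, in electronic energy, between the minima at the two ends of the path.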